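The bonds that have to be made and broken carry their atom labels in the reaction `[CH3:9][OH:8].COC[C:6](C1CCCC1)=[O:1]>>[CH2:9]=[O:8].COC[C@@H:6](C1CCCC1)[OH:1]`. As drawn, from left to right, this step is an uncatalysed transfer of two hydrogens from an alcohol to a carbonyl group. The alcohol on the left is methanol, in which C9 bears three hydrogens, H9 among them, and O8 bears H8. The carbonyl partner is a ketone: C6 is doubly bonded to O1 and also carries a methoxymethyl group and a cyclopentyl group, the five-membered ring being joined to C6 through one ring carbon. H9 passes from C9 to C6: H9-C9 breaks and H9-C6 forms. H8 passes from O8 to O1: O8-H8 breaks and H8-O1 forms. On the methanol side, C9-O8 rises to a double bond, and the molecule that results is formaldehyde. On the ketone side, C6-O1 drops to a single bond, and the molecule that results is an alcohol. In that alcohol, C6 bears the former H9, the hydroxyl oxygen O1, the methoxymethyl group and the cyclopentyl group, four different substituents, and the product is drawn with one defined configuration at this carbon. Every structure stays as optimised in the gas phase; a solvent model changes the energy alone; all barriers rest on electronic energies from B3LYP-D3(BJ)/def2-SVP; each barrier stands above the separated molecules. This step has a barrier of 23.2 kcal/mol in a conductor-like polarizable continuum model of acetonitrile and one of 22.6 kcal/mol in the SMD (solvation model based on density) continuum model of acetonitrile; the shift with the change of model is -0.6 kcal/mol. Among the steps counted for the class, 249 in all, the median shift of the barrier is -0.8 kcal/mol; eight of ten lie between -1.0 kcal/mol and -0.5 kcal/mol; this step belongs to those counted and lies within that span. As for a further step of this class, the class's rule gives that step's barrier in the SMD model of acetonitrile as the one in the conductor-like model of acetonitrile less 0.8 kcal/mol; the margin that goes with the estimate is 0.3 kcal/mol, the span's greatest distance from the median; the margin takes up the spread of the shift: how near a continuum model comes to a real solvent is another matter. Worked through for this step, 23.2 kcal/mol less 0.8 kcal/mol equals 22.4 kcal/mol; computed in the SMD model of acetonitrile, the barrier is 22.6 kcal/mol, a distance of 0.2 kcal/mol, inside the margin; the barrier in the conductor-like model of acetonitrile, left as it is, lies 0.6 kcal/mol from the value computed in the SMD model of acetonitrile. On the same geometries the more reliable ωB97M-V/def2-TZVP puts this step's gas-phase barrier 9.3 kcal/mol higher than B3LYP-D3(BJ)/def2-SVP does.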